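`C/[N:8]=[CH:1]/[O:3][c:4]1ccccn1`

The bond to be made is C4-N8 and the bond to be broken is C4-O3, in the labelled reaction `C/[N:8]=[CH:1]/[O:3][c:4]1ccccn1>>C[N:8]([CH:1]=[O:3])[c:4]1ccccn1`. As drawn, from left to right, this step is a Chapman rearrangement. The reactant is an open chain joined through oxygen to a pyridine ring. In that chain N8 carries a methyl group and a double bond to C1, C1 carries one hydrogen and a single bond to O3, and O3 is bonded to C4. C4 is a carbon of the six-membered ring, directly bonded to the ring nitrogen, and it bears no hydrogen. O3 and N8 are both bonded to C1, so C4 shifts between two atoms that share one neighbour. The product is a formamide in which N8 has three carbon neighbours: the methyl carbon, C1 and C4. In the step C4 passes from O3 to N8. The O3-C1 bond rises to a double bond, and the C1-N8 bond drops to a single bond. Neither structure carries a formal charge. A solvent model enters by single points alone, on the geometries optimised in the gas phase; a barrier is counted from the reactant at its lowest located minimum; the barriers told here are electronic energies, all at B3LYP-D3(BJ)/def2-SVP. This step's barrier stands at 40.0 kcal/mol in the gas phase and at 37.8 kcal/mol in a conductor-like polarizable continuum model of acetonitrile: the change of medium shifts the barrier by -2.2 kcal/mol. Among the steps counted for the class, 151 in all, the median of the shifts is -2.1 kcal/mol, and -3.5 kcal/mol to -1.1 kcal/mol is the span of eight in ten; this step, itself counted, lies within that span. For a further step that belongs to this class, to get the barrier in the conductor-like model of acetonitrile, take 2.1 kcal/mol off the one in the gas phase; the margin that goes with the estimate is 1.4 kcal/mol (so far does the span reach from its median); what the margin covers is the shift's spread among the counted steps, not a model's error; more than half of the median shift is margin here (1.4 kcal/mol of 2.1 kcal/mol): the direction carries to a further step, the size much less so. For the step at hand, 40.0 kcal/mol less 2.1 kcal/mol gives 37.9 kcal/mol, while the conductor-like model of acetonitrile gives 37.8 kcal/mol, so that 0.1 kcal/mol lies between the two, inside the margin; the barrier in the gas phase, left as it is, lies 2.2 kcal/mol from the value computed in the conductor-like model of acetonitrile.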